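In `C[C:1]([CH3:4])=[CH:8][N-:9][N+:3]#[C:2]c1ccccc1>>C[C:1](=[CH2:4])/[CH:8]=[N:9]\[N:3]=[CH:2]\c1ccccc1`, the bond to be made is H4-C2 and the bond to be broken is H4-C4. As drawn, from left to right, this step is a [1,6] shift of hydrogen from a methyl group, cis to the dipole on the far carbon of the vinyl group, to the nitrile carbon of an N-vinyl nitrile imine, giving an azine. This shift is one of two rival steps of this nitrile imine, and this calculation does not show it to beat the other, ring closure to a 4H-pyrazole. The reactant carries a formal negative charge on N9 and a formal positive charge on N3. N3 is triply bonded to C2, and C2 bears the phenyl group and no hydrogen. N9 is bonded to C8, a carbon with one hydrogen that is double-bonded to C1. C1 bears two methyl groups; C4 is the carbon of one of them, and H4 is one of its three hydrogens. The chain between the two ends of the shift runs C4, C1, C8, N9, N3, C2. In the product, C4 is a methylene end and C2 bears the former H4 beside the phenyl group. C4-C1 rises to a double bond, C1-C8 drops to a single bond, and C8-N9 rises to a double bond. N3-C2, triple as drawn in the reactant, is a double bond in the product. Both formal charges are gone from the product. The geometries come from B3LYP-D3(BJ)/def2-SVP; the barriers, electronic energies in the gas phase, count from the reactant at its lowest located minimum. At M06-2X/def2-TZVP this step's barrier is 25.5 kcal/mol, at ωB97M-V/def2-TZVP 22.1 kcal/mol: a move by -3.4 kcal/mol. That move has a median of -1.9 kcal/mol in its class (99 steps computed alike) and runs from -3.8 kcal/mol to -1.4 kcal/mol in eight of ten: this step lies inside that span. For a next step of this class computed alike: add the class's median to the barrier at M06-2X/def2-TZVP and allow for 1.9 kcal/mol: in eight of ten or more of these steps the sum lay that near the barrier at ωB97M-V/def2-TZVP. With no median added, this step's two barriers, 25.5 kcal/mol and 22.1 kcal/mol, are 3.4 kcal/mol apart; with the median added the sum reads 23.6 kcal/mol and misses by 1.5 kcal/mol: within the allowance. The 99 steps counted include this step.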